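Question: for the step `c1cccc(-c2c(OC[CH:4]=[CH2:5])[c:8]c(n(c2=O)Cc2ccccc2)CC(C)C)c1>>c1c(cccc1)-c1c(=O)n(c([c:8]2c1OC[C@H:4]2[CH2:5])CC(C)C)Cc1ccccc1`, which bonds change, how long are they at the transition state, and how high does the barrier lie?

C8 is a ring carbon with no hydrogen and no substituent, and it carries the unpaired electron as drawn. On one side of C8 stands a ring carbon with the isobutyl group; on the other stands a ring carbon with the oxygen of the allyloxy chain. The same six-membered ring holds the nitrogen with its benzyl group, the carbonyl group and a carbon with the phenyl group. A methylene group links that oxygen to C4, the inner carbon of the double bond, and C5 is the terminal carbon. This is a five-membered ring closure by an aryl radical on an allyl group.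

Comparing the two drawings, C4-C8 forms and C5-C4 falls to a single bond. In the product, C5 carries the unpaired electron as a methylene end on C4.

Two questions are open: how far apart are C4 and C8 at the saddle point, and how long is the double bond there? The double bond appears as C5-C4 at 1.32 Å at the path's reactant end. The forming bond appears as C4-C8 at 2.40 Å at the saddle point, with a C5-C4 distance of 1.34 Å in the transition structure. The new ring shows C4-C8 measuring 1.52 Å at the path's end, with a C5-C4 distance of 1.48 Å at the path's end.

What remains is the energy. For the energies, the measure is gas-phase electronic energy, from the minimum on the reactant side. The neural network potential OrbMol v2 yielded both energies and geometries. What is the barrier? This step has a 2.3 kcal/mol barrier. And what is the energy balance of the step? The computation yields a reaction energy of -36.8 kcal/mol, from the first minimum to the last. The path was followed from a single initial conformer. The potential was built to copy ωB97M-V with def2-TZVPD.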